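Read off the drawing first. In `Br[C:6](=[CH2:9])[CH2:8][CH2:3][C:4](Br)=[CH2:7]` each of the two inner alkene carbons, C6 and C4, carries a bromine atom. C6 is doubly bonded to the methylene end C9 and singly bonded to C8. C4 is doubly bonded to the methylene end C7 and singly bonded to C3. The two saturated carbons C8 and C3 are joined to each other in the middle of the chain, so every reacting carbon other than C6 and C4 bears only hydrogen.

The whole step is `Br[C:6](=[CH2:9])[CH2:8][CH2:3][C:4](Br)=[CH2:7]>>Br[C:6]([CH2:9][CH2:7][C:4](Br)=[CH2:3])=[CH2:8]`. The bond C9-C7 forms between the two methylene ends, and the central bond C8-C3 breaks. C6-C8 rises to a double bond and so does C3-C4, while C9-C6 drops to a single bond and C4-C7 does likewise. The product `C=C(Br)CCC(=C)Br` is written exactly as the starting material `C=C(Br)CCC(=C)Br` is; only the labels have changed places. At the saddle point the reacting atoms form a ring of six atoms, and its shape is a boat.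

A chemist who wants to use a barrier for this step has to ask what the number hangs on. How high is the climb from the starting material to this boat? And what happens to that figure when other levels are applied to the optimised structures? Some conventions come before any energy: the level is B3LYP-D3(BJ)/def2-SVP in the gas phase and the energies are given in electronic energy, unless something else is named; a barrier is counted from the reactant at its lowest located minimum.

The shifts come before the barriers. For the same functional in its plain form with another basis set, going from B3LYP-D3(BJ)/def2-SVP to B3LYP/6-31G(d)//B3LYP-D3(BJ)/def2-SVP, in electronic energy in the gas phase, raises the barrier, counted from the reactant at its lowest located minimum, by 3.1 kcal/mol. For the other functional, going from B3LYP-D3(BJ)/def2-SVP to ωB97M-V/def2-TZVP//B3LYP-D3(BJ)/def2-SVP, in electronic energy in the gas phase, raises the barrier, counted from the reactant at its lowest located minimum, by 6.5 kcal/mol.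

Now the barriers themselves, in that order of levels: with the saddle point and the minima on both sides kept as optimised at B3LYP-D3(BJ)/def2-SVP, the barrier in electronic energy above the reactant at its lowest located minimum in the gas phase comes to 40.0 kcal/mol at B3LYP-D3(BJ)/def2-SVP, 43.2 kcal/mol at B3LYP/6-31G(d) and 46.5 kcal/mol at ωB97M-V/def2-TZVP.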